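In the diazo compound `C[CH:4]=[N+:3]=[N-:9]`, the carbon C4 carries a methyl group and one hydrogen, and it is bonded to N3, which in turn is bonded to the terminal nitrogen N9. In `C=[N+]=[N-]`, the same carbon carries two hydrogens, and nothing else in the molecule is altered. The partner in both members is the alkyne `[CH:5]#[C:2]C(OC)OC`: its terminal carbon C5 bears a hydrogen, and its internal carbon C2 bears a carbon with two methoxy groups. The reaction of the methyl member is drawn as `C[CH:4]=[N+:3]=[N-:9].COC(OC)[C:2]#[CH:5]>>COC(OC)[C:2]1=[CH:5][C@@H:4](C)[N:3]=[N:9]1`. Two bonds form, C4-C5 and N9-C2, and a ring of five atoms closes, while C4-N3 drops to a single bond. The varied group therefore stands directly on an atom that gains a bond.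

From the structures one would expect the methyl group on C4 to raise the energy of the filled orbital of the diazo unit and to strengthen its interaction with the alkyne. The forecaster argued that this electronic gain would stay slight with so weakly activated an alkyne. The forecaster reasoned that the methyl group would be pressed against C5 at the forming bond, and it judged that this cost would weigh more. The forecaster concluded that the hydrogen member would have the lower barrier, and it guessed the size of the gap.

The level is ωB97M-V/def2-TZVP//B3LYP-D3(BJ)/def2-SVP in the gas phase, the energies are given in electronic energy and a barrier is counted from the separated molecules, unless something else is named. On the order of the two members, the blind forecast that the hydrogen member would have the lower barrier does not hold: the barrier in electronic energy above the separated molecules at ωB97M-V/def2-TZVP//B3LYP-D3(BJ)/def2-SVP in the gas phase for the methyl member, 12.5 kcal/mol, is lower than that for the hydrogen member, 14.9 kcal/mol. In the calculation, the barrier in electronic energy above the separated molecules at ωB97M-V/def2-TZVP//B3LYP-D3(BJ)/def2-SVP in the gas phase of the methyl member lies 2.4 kcal/mol below that of the hydrogen member. The blind forecast of 1.5 kcal/mol for the gap by which the hydrogen member would lie below the other, both barriers taken in electronic energy above the separated molecules at ωB97M-V/def2-TZVP//B3LYP-D3(BJ)/def2-SVP in the gas phase, came out 3.9 kcal/mol too large.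

Bond orders are Wiberg bond orders in the IAO basis, at B3LYP-D3(BJ)/def2-SVP. The saddle point of each member comes next, with C4-C5 at the carbon that bears the varied group and N9-C2 at the opposite end of the diazo unit. The two members are about the same in the C4-C5 distance, the N9-C2 distance, the mean share of their change in bond order that the two forming bonds have made and the synchronicity, all at the transition state. For the position on the path, the transition state is early in both members.

The products are the rings `COC(OC)[C:2]1=[CH:5][C@@H:4](C)[N:3]=[N:9]1` and `COC(OC)[C:2]1=[CH:5][CH2:4][N:3]=[N:9]1`. Each ring holds one double bond between C2 and C5 and another between N3 and N9, and C4 is its one saturated ring atom. Where the step ends, the reaction energy in electronic energy between the separate, relaxed molecules of the two sides at ωB97M-V/def2-TZVP//B3LYP-D3(BJ)/def2-SVP in the gas phase for the methyl member, -60.5 kcal/mol, is lower than that for the hydrogen member, -58.7 kcal/mol. For the level that supplied the geometries, the barrier in electronic energy above the separated molecules at B3LYP-D3(BJ)/def2-SVP in the gas phase for the methyl member, 9.4 kcal/mol, is lower than that for the hydrogen member, 11.5 kcal/mol.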